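In `C[N:3]=[C:1]=O.C[NH:6][CH:4]=O>>C[N:3]([C:1](=O)[NH:6]C)[CH:4]=O`, two bonds have to be made, N6-C1 and N3-C4, and one has to be broken, N6-C4. A class means here the same pattern of bonds that form, break or change their order, between the same elements; its members are steps of two public data sets, computed anew.

One reactant, `C[N:3]=[C:1]=O`, is methyl isocyanate. A methyl group stands on N3, and N3 is doubly bonded to C1. C1 also carries a double bond to its oxygen, so this carbon has two double bonds and bears no hydrogen. The other reactant, `C[NH:6][CH:4]=O`, is a formamide with one methyl group on its nitrogen. N6 bears that methyl group, one hydrogen and the formyl carbon C4, while C4 bears a hydrogen and a double bond to oxygen.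

The nitrogen N6 becomes attached to C1 through the new bond N6-C1, and N3-C1 drops to a single bond. N6-C4 breaks and N3-C4 forms, which passes the formyl group from N6 to N3. The hydrogen on N6 stays on that atom, and the hydrogen on C4 stays on C4. Both methyl groups remain on their nitrogens, and the two carbon-oxygen double bonds are drawn alike on both sides of the equation. At the saddle point the reacting atoms N6, C1, N3 and C4 form a ring of four atoms.

The product, `C[NH:6][C:1](=O)[N:3](C)[CH:4]=O`, is a urea with a formyl group on one of its nitrogens. C1 now bears N3, N6 and its oxygen. N3 now bears its methyl group, C1 and the formyl carbon C4, and has no double bond.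

The geometries come from B3LYP-D3(BJ)/def2-SVP; the barriers, electronic energies in the gas phase, count from the separated molecules. This step's barrier reads 30.7 kcal/mol at B3LYP/def2-SVP and 25.1 kcal/mol at B3LYP-D3(BJ)/def2-SVP, a move by -5.6 kcal/mol. For that change the class's median is -6.7 kcal/mol over 106 steps computed alike; eight of ten lie between -8.1 kcal/mol and -5.1 kcal/mol; this step lies inside that span. In eight of ten or more of these steps the class's median, added to the barrier at B3LYP/def2-SVP, gave the barrier at B3LYP-D3(BJ)/def2-SVP to within 1.6 kcal/mol: on a next step of the class computed alike allow for that much. For this step too the sum came within the allowance: 24.0 kcal/mol, 1.1 kcal/mol from its barrier at B3LYP-D3(BJ)/def2-SVP; taken as it is, the barrier at B3LYP/def2-SVP misses that at B3LYP-D3(BJ)/def2-SVP by 5.6 kcal/mol; this step is one of the 106 steps counted.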